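`COc1ccc(/[CH:2]=[CH:9]\[CH2:5][O:8][C:3]#[N:4])cc1>>COc1ccc([C@@H:2]([CH:9]=[CH2:5])[N:4]=[C:3]=[O:8])cc1`

`C1CCC(/[CH:2]=[CH:9]\[CH2:5][O:8][C:3]#[N:4])C1>>C1CCC([C@@H:2]([N:4]=[C:3]=[O:8])[CH:9]=[CH2:5])C1`

Each of the two reactions drawn here, read from left to right, is a [3,3]-sigmatropic rearrangement of an allylic cyanate or thiocyanate to an isocyanate or isothiocyanate.

In the 4-methoxyphenyl member and the cyclopentyl member alike, the reacting framework is a three-carbon allylic chain, C2, C9 and C5, whose methylene end C5 carries the oxygen O8 of a cyanate, with C3 joined to O8 and triply bonded to N4. In both, a new bond forms between N4 and C2, and the O8-C5 bond breaks. The six atoms C2, C9, C5, O8, C3 and N4 form a ring at the transition state. In the same step, C9-C2 drops to a single bond and C5-C9 rises to a double bond, while C3-O8 rises to a double bond and N4-C3 drops to a double bond.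

One group is changed. The 4-methoxyphenyl member carries a benzene ring with a methoxy group para to the point of attachment; the cyclopentyl member carries a saturated ring of five carbons. Each group is bonded directly to C2 through a ring carbon. C2 is the atom that gains the bond to N4, and the group itself lies outside the six reacting atoms. The products are allylic isocyanates, in which C2 bears the group, a hydrogen, the nitrogen N4 and a vinyl group made up of C9 and C5.

Electronic energy and the gas phase apply to every barrier here; either member's barrier starts from the reactant at its lowest located minimum; one set of geometries, from B3LYP-D3(BJ)/def2-SVP, serves both levels; which barrier is the lower is said only for gaps over 1.0 kcal/mol.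

The 4-methoxyphenyl member's barrier stands at 13.6 kcal/mol and the cyclopentyl member's at 15.0 kcal/mol at B3LYP-D3(BJ)/def2-SVP: the two lie 1.4 kcal/mol apart, and the 4-methoxyphenyl member has the lower barrier.

At B3LYP-D3(BJ)/def2-TZVP, the 4-methoxyphenyl member has a barrier of 11.0 kcal/mol and the cyclopentyl member one of 12.7 kcal/mol, a gap of 1.7 kcal/mol with the 4-methoxyphenyl member as the lower.

The 4-methoxyphenyl member's barrier moves by -2.6 kcal/mol from B3LYP-D3(BJ)/def2-SVP to B3LYP-D3(BJ)/def2-TZVP, the cyclopentyl member's by -2.3 kcal/mol; the gap, the cyclopentyl member's barrier less the 4-methoxyphenyl member's, goes from +1.4 kcal/mol to +1.7 kcal/mol: a move of 0.3 kcal/mol.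

For the 206 pairs counted in this class, which 148 reactions make up, a barrier's move has a median size of 2.0 kcal/mol, a gap's move one of 0.4 kcal/mol, and eight of ten gaps move by no more than 0.7 kcal/mol; the order that is called at B3LYP-D3(BJ)/def2-SVP, in 141 pairs, stands at B3LYP-D3(BJ)/def2-TZVP in 134, is turned round in none and is too close to call in 7; this pair is among those counted.

Turning to a further pair of the class, take the gap at B3LYP-D3(BJ)/def2-SVP as the estimate of the gap at B3LYP-D3(BJ)/def2-TZVP, usually to within 0.7 kcal/mol; a single barrier is another matter: its median move, 2.0 kcal/mol, is at least twice the gap's, 0.4 kcal/mol; how true either level is lies outside these numbers.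

With 0.3 kcal/mol, the move of this pair's gap lies within the allowance of 0.7 kcal/mol; the 4-methoxyphenyl member has the lower barrier at B3LYP-D3(BJ)/def2-SVP and at B3LYP-D3(BJ)/def2-TZVP alike: the order holds.

How often such an estimate holds was counted on some computed cases of the class; for further cases it may hold less often.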